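How far apart do the two barrier figures of one step lie, and what margin should I keep for a further step of its kind?

Let us begin with the drawing: `C=[CH:6][O:1][C:7](=C)[N:3](N)O>>C=[C:7]=[O:1].C=[CH:6][N:3](N)O`. The class of this step gathers steps that start from one molecule, drawn from two public data sets and recomputed at one level, in each of which, as here, a carbon-nitrogen bond forms, a carbon-nitrogen bond breaks, a carbon-oxygen bond breaks and a carbon-oxygen single bond becomes a double bond. Membership goes by the changing bonds and by which of them share an atom, not by what else the molecule bears; the largest member has 10 non-hydrogen atoms.

Now look at what sits on the reacting atoms. The reactant holds no ring, and O1 bridges two carbons. On one side stands C6, the carbon of a vinyl group that carries one hydrogen and a double bond to a terminal methylene. On the other side stands C7, which carries a methylene end of its own by a double bond and is also bonded to N3. N3 bears an amino group and a hydroxyl group, and it has no hydrogen of its own. In this step, C6-O1 breaks, N3-C7 breaks, and N3-C6 forms, while C7-O1 rises to a double bond. At the saddle point, N3, C6, O1 and C7 form a ring of four atoms. Two molecules result: a ketene, in which C7 now bears a double bond to O1, and a vinyl compound, in which N3 now bears C6.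

B3LYP-D3(BJ)/def2-SVP, gas phase, for energies, geometries and harmonic frequencies alike; in this class one molecule passes through the saddle point, and both barriers count from the minimum at the reactant end of the path. A barrier with zero-point energy is the electronic barrier plus the change in the energy that vibrations retain at absolute zero. In electronic energy the barrier is 47.5 kcal/mol, with zero-point energy 46.0 kcal/mol: this step's correction comes to -1.5 kcal/mol. Four in five of 123 counted steps of the class show a correction from -2.9 kcal/mol to -1.2 kcal/mol, median -1.9 kcal/mol; this step's correction lies inside that range. An estimate for a further step of the class: its electronic barrier with 1.9 kcal/mol taken off, give or take 1.0 kcal/mol; at least four counted steps in five bear that out. Applied here the rule yields 45.6 kcal/mol, the calculation 46.0 kcal/mol; that leaves 0.4 kcal/mol, which is inside the margin.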